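Consider the addition `C/C=[N:3]/[H].[N:5]#[N:1]>>C/C=[N:3]\[N:5]=[N:1]/[H]`, in which an imine and dinitrogen give one product molecule. How high is the barrier, and where does the transition state lie between the two sides? The answer is wanted in the following convention. Bond orders (Wiberg, IAO basis) and IAO charges are ours, at B3LYP-D3(BJ)/def2-SVP on the geometries of the RGD1 data set. The saddle point and the energies are that set's own: electronic energies at B3LYP-D3/TZVP in the gas phase, each side as the set optimised it, each molecule on its own. The set assigned the saddle point to this reaction with a trained classifier, and it reports no path followed from it at a DFT level.

The structures are read as drawn. In the reactant `C/C=[N:3]/[H]`, the imine nitrogen N3 carries H3 and is double-bonded to carbon; the partner `[N:5]#[N:1]` holds a triple bond between N5 and N1. In the product `C/C=[N:3]\[N:5]=[N:1]/[H]`, N3 is bonded to N5, and the former H3 sits on N1. Two bonds therefore form, N5-N3 and N1-H3, and one bond, N3-H3, breaks. N5-N1 drops to a double bond. The reacting atoms N3, N5, N1 and H3 form a ring of four atoms at the transition state.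

What does this ring look like at the saddle point? The optimised structure has N1-H3 at 1.14 Å and N5-N3 at 2.04 Å and N3-H3 at 1.69 Å at the transition state. How far has each bond changed there? On the two new bonds: N1-H3 has made 71% of its change in bond order, and N5-N3 has made 41% of its change in bond order. On the breaking bond: N3-H3 has made 72% of its change in bond order. What remains of the triple bond? The bond-order analysis shows N5-N1 with a bond order of 2.38. Where does this place the saddle point? Over the three bonds, on average the three forming and breaking bonds stand at 61% of their change in bond order, and the transition state is late.

How do the energies stand? The calculation gives an 85.2 kcal/mol barrier above the separate reactants. The product side comes with a reaction energy of 60.2 kcal/mol. The back reaction has a reverse barrier above the product that comes to 25.0 kcal/mol.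

In short: a barrier of 85.2 kcal/mol above the separate reactants at B3LYP-D3/TZVP; a late transition state.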